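The 3,5-difluorophenyl member: `[CH2:3]=[N+:4]=[N-:6].Fc1cc(F)cc([C:9]#[CH:8])c1>>Fc1cc(F)cc([C:9]2=[CH:8][N:6]=[N:4][CH2:3]2)c1`. The oxazol-2-yl member: `[CH2:3]=[N+:4]=[N-:6].c1coc([C:9]#[CH:8])n1>>c1coc([C:9]2=[CH:8][N:6]=[N:4][CH2:3]2)n1`.

One class holds both reactions shown: taken from left to right as drawn, either one is a 1,3-dipolar cycloaddition of a diazo compound to an alkyne.

Both reactions have the same diazo compound on the left-hand side, a chain of C3, N4 and N6 with a methylene end at C3, a formal positive charge on N4 and a formal negative charge on N6. Beside it stands a terminal alkyne, in which C8 carries hydrogen and is triple-bonded to C9. The right-hand side of each reaction is a single molecule built on a five-membered ring of C3, N4, N6, C8 and C9, and the formal charges are gone. Two bonds form: C3-C9 and N6-C8, both single bonds of the new ring. C3-N4 drops to a single bond, and C9-C8, triple on the left-hand side, is a double bond on the right-hand side. The one group that is changed stands on C9: a phenyl ring with two fluorine atoms in the 3,5-difluorophenyl member, and an oxazole ring joined through the carbon between its nitrogen and oxygen in the oxazol-2-yl member. C9 bears this group as an alkyne carbon on the left-hand side and as a ring carbon on the right-hand side, and the group therefore sits directly on an atom whose bonds change.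

Two reaction energies within 1.0 kcal/mol of each other are too close to call; otherwise the more negative one is named as the lower; the four numbers rest on the structures optimised at B3LYP-D3(BJ)/def2-SVP; gas phase and electronic energy are common to the four reaction energies; one definition serves both members: right-hand side less left-hand side, taken between the separate, relaxed molecules of the two sides. For the reaction energy at B3LYP-D3(BJ)/def2-SVP the calculation returns -55.1 kcal/mol for the 3,5-difluorophenyl member and -60.2 kcal/mol for the oxazol-2-yl member: the oxazol-2-yl member is lower in reaction energy by 5.1 kcal/mol. Taken at ωB97M-V/def2-TZVP, the reaction energy is -56.7 kcal/mol in the 3,5-difluorophenyl member's case and -61.7 kcal/mol in the oxazol-2-yl member's; the oxazol-2-yl member's reaction energy is the lower of the two, by 5.0 kcal/mol. The oxazol-2-yl member's reaction energy less the 3,5-difluorophenyl member's equals the energy of an exchange on paper, in which the oxazol-2-yl member's reaction runs forwards and the 3,5-difluorophenyl member's backwards. As the level changes, the 3,5-difluorophenyl member's reaction energy shifts by -1.6 kcal/mol, the oxazol-2-yl member's by -1.5 kcal/mol; the difference between the two changes by 0.1 kcal/mol, from -5.1 kcal/mol to -5.0 kcal/mol. In this class, where 566 pairs of 491 reactions are counted, signs aside, the median is 2.5 kcal/mol for a reaction energy's shift and 0.5 kcal/mol for a difference's change, and 1.4 kcal/mol bounds the change in eight pairs out of ten; of 448 pairs with a lower member at B3LYP-D3(BJ)/def2-SVP, that member is still the lower at ωB97M-V/def2-TZVP in 405, the other one in 11, and the call is too close in 32; this pair is one of the pairs counted for the class. Given a further pair from this class, the difference at B3LYP-D3(BJ)/def2-SVP serves as the estimate at ωB97M-V/def2-TZVP, to within 1.4 kcal/mol eight times out of ten; the lower member stays the lower in 405 of 448 pairs that can be ranked; single reaction energies are shifted at least twice as much, 2.5 kcal/mol against 0.5 kcal/mol in the median; the 1.4 kcal/mol reflects how the differences scatter, not how accurate either level is. Carried over unchanged, this pair's difference would be off by 0.1 kcal/mol, within the 1.4 kcal/mol allowed; at B3LYP-D3(BJ)/def2-SVP as at ωB97M-V/def2-TZVP, the lower reaction energy belongs to the oxazol-2-yl member.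

How often such an estimate holds was counted on some computed cases of the class; for further cases it may hold less often.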